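The step as drawn is `[H]/N=[CH:3]/[O:1]/[CH:2]=[CH:8]\C>>[H]/N=[CH:3]/[CH:8](C)[CH:2]=[O:1]`. What changes in this step is this: a carbon-carbon bond forms, a carbon-oxygen bond breaks, a carbon-oxygen single bond becomes a double bond and a carbon-carbon double bond becomes a single bond; the class of this step holds steps that start from one molecule, taken from a public data set and computed anew, that share one pattern of such changes with it. The class takes in which changing bonds share an atom and leaves out all else in a structure; in size the members go up to 10 non-hydrogen atoms.

In the reactant, a single oxygen, O1, links two carbons in an open chain. On one side stands C3, an imine carbon that carries one hydrogen and a double bond to a nitrogen, and that nitrogen bears one hydrogen. On the other side stands C2, which carries one hydrogen and a double bond to C8; C8 carries one hydrogen and a methyl group, and C2, C8 and the methyl carbon make up a propenyl group on O1. The molecule has no ring and no formal charge. The four reacting atoms lie in a chain, C3, O1, C2, C8, and its two ends, C3 and C8, are unbonded in the drawing. In the step, the C3-C8 bond forms and C3-O1 breaks. C2-O1 rises to a double bond and C2-C8 drops to a single bond. At the saddle point the reacting atoms form a ring of four atoms. The product has a new carbon-carbon bond and an aldehyde group at C2: C8 now bears the methyl group, one hydrogen, the imine carbon C3 and the aldehyde carbon C2, and O1 is bonded to C2 alone.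

Counted from the minimum at the reactant end of the path: electronic energies, gas phase, geometries from B3LYP-D3(BJ)/def2-SVP throughout. This step's barrier reads 72.6 kcal/mol at M06-2X/def2-TZVP and 72.0 kcal/mol at ωB97M-V/def2-TZVP, a move by -0.6 kcal/mol. In its class, 82 steps computed alike, the same change comes to -3.0 kcal/mol in the median and to between -3.8 kcal/mol and -1.1 kcal/mol in eight of ten: this step lies over the upper end of that span. Take the barrier at M06-2X/def2-TZVP of a next step computed alike and add the median of its class; the barrier at ωB97M-V/def2-TZVP should lie within 1.9 kcal/mol of that: eight of ten or more of the counted steps lay inside. On this step itself the barrier at M06-2X/def2-TZVP lies 0.6 kcal/mol from the one at ωB97M-V/def2-TZVP; the median added brings it to 69.6 kcal/mol, 2.4 kcal/mol away: outside the allowance; for this one step adding the median widens the miss. The 82 steps counted include this step.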